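In the nitrone `CC(=O)/[CH:4]=[N+:8](/C)[O-:6]`, C4 carries an acetyl group and one hydrogen and is doubly bonded to N8, which bears a methyl group, the formal positive charge and O6, the site of the formal negative charge. In the alkyne `C[C:2]#[C:5]C=O`, C2 carries a methyl group and C5 a formyl group, with a triple bond between them. The product as drawn is `CC(=O)[C@H:4]1[N:8](C)[O:6][C:5](C=O)=[C:2]1C`. As drawn, from left to right, this step is a 1,3-dipolar cycloaddition of a nitrone to an alkyne. Two bonds form: C4-C2 joins the acetyl-bearing carbon of the nitrone to the methyl-bearing carbon of the alkyne, and O6-C5 joins the nitrone oxygen to the formyl-bearing carbon. C4-N8 drops to a single bond, and C2-C5 is a double bond in the product. The product holds a five-membered ring of C4, N8, O6, C5 and C2 and carries no formal charges. Its C4, bonded to four different groups, is a stereocentre, drawn in one configuration. The barriers told here are electronic energies, all at B3LYP-D3(BJ)/def2-SVP; the structures are the gas-phase ones throughout, and a solvent model is laid on them in single-point calculations; a barrier is counted from the separated molecules. For this step a barrier of 6.5 kcal/mol in the gas phase stands beside one of 10.0 kcal/mol in a conductor-like polarizable continuum model of acetonitrile, and the shift is +3.5 kcal/mol. In the class as counted, 473 steps, a median shift of +3.8 kcal/mol is found, and a span of +2.3 kcal/mol to +5.1 kcal/mol for eight of ten; this step belongs to those counted and lies within that span. For a further step that belongs to this class, the barrier in the conductor-like model of acetonitrile is estimated as the one in the gas phase plus 3.8 kcal/mol, the margin being 1.5 kcal/mol, the span's greatest distance from the median; such a margin leaves the continuum model's own error aside. With this step's own numbers the rule reads 6.5 kcal/mol plus 3.8 kcal/mol, or 10.3 kcal/mol; the calculation in the conductor-like model of acetonitrile gives 10.0 kcal/mol, so that 0.3 kcal/mol lies between the two, inside the margin; with nothing added the gap would be 3.5 kcal/mol.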